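I start with the drawing. `c1ccc([C:5]#[N+:1][S-:6])cc1.CS[C:3]#[CH:2]>>CS[c:3]1[c:5](-c2ccccc2)[n:1][s:6][cH:2]1` On the left stands `[S-:6][N+:1]#[C:5]c1ccccc1`. A phenyl ring sits on C5, C5 is triple-bonded to N1, and N1 carries S6. N1 has the formal positive charge and S6 the formal negative one. Next to it stands `[CH:2]#[C:3]SC`. C3 and C2 share the triple bond. C3 carries the sulfur of a methylthio group, and C2 carries a hydrogen and nothing else. Those are the groups on the reacting atoms.

Now the right-hand side, `CS[c:3]1[cH:2][s:6][n:1][c:5]1-c1ccccc1`. I walk round its ring: C3 is bonded to C5, C5 to N1, N1 to S6, S6 to C2, and C2 back to C3. The ring of this molecule has five atoms. The phenyl ring is still on C5. The methylthio group is still on C3. C2 keeps its hydrogen. N1 stands between C5 and S6 on both sides of the arrow.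

I compare the two sides bond by bond. C5-C3 forms. S6-C2 forms. That makes two new bonds, and they close the ring. C5-N1 and C3-C2 are triple bonds on the left and ring bonds on the right.

As drawn, from left to right, this step is a 1,3-dipolar cycloaddition of a nitrile sulfide to an alkyne.

Now I turn to the path, and I fix my terms. Unless the sentence names something else, read every energy as electronic energy at B3LYP-D3(BJ)/def2-SVP in the gas phase and every barrier as measured from the complex of the two partners. By bond order is meant the Wiberg bond order in the IAO basis.

Where does the transition state lie? 27% of the stretch of the path in which the bonds change lies before the transition state. The atoms I watch at that point of the path are C5 and C3, then S6 and C2. At 27% of the stretch of the path in which the bonds change, the electronic energy at B3LYP-D3(BJ)/def2-SVP in the gas phase is 13.3 kcal/mol above the complex of the two partners, with C5-C3 at 2.38 Å (bond order 0.20), S6-C2 at 2.62 Å (0.27).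

How high is the climb? The climb comes out as a 13.3 kcal/mol barrier at B3LYP-D3(BJ)/def2-SVP in the gas phase, in electronic energy, above the complex of the two partners. Beside it stands a 15.4 kcal/mol barrier at ωB97M-V/def2-TZVP//B3LYP-D3(BJ)/def2-SVP in the gas phase, in electronic energy, above the complex of the two partners.

How far have the bond changes come at the transition state? Judged by how far the bond changes have come at the transition state, 20% on average (under 40% early, over 60% late), the transition state is early; the per cent of the stretch says where it lies on the way, which is another measure. The path has a single stage.

I go on along the path and keep my eye on the same two atom pairs, C5 with C3 and S6 with C2. At 97% of the stretch of the path in which the bonds change, the electronic energy at B3LYP-D3(BJ)/def2-SVP in the gas phase is 54.0 kcal/mol below the complex of the two partners, with C5-C3 at 1.49 Å (bond order 1.13), S6-C2 at 1.89 Å (1.08). The path goes on beyond the point at 97% of that stretch: the energy there is still 17.3 kcal/mol above the minimum at the product end of the path. The step as a whole has a -71.3 kcal/mol reaction energy at B3LYP-D3(BJ)/def2-SVP in the gas phase, in electronic energy, between the minima at the two ends of the path.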